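`[N-:3]=[N+:9]=[O:8].C[Si](C)(C)/[CH:4]=[CH:6]/C>>C[Si](C)(C)[C@@H:4]1[O:8][N:9]=[N:3][C@H:6]1C`

`[N-:3]=[N+:9]=[O:8].CCOC(=O)/[CH:4]=[CH:6]/C>>CCOC(=O)[C@H:4]1[O:8][N:9]=[N:3][C@@H:6]1C`

One class holds both reactions shown: taken from left to right as drawn, either one is a 1,3-dipolar cycloaddition of nitrous oxide to an alkene.

The trimethylsilyl member and the ethoxycarbonyl member share the same core on the left-hand side: nitrous oxide, drawn as the chain N3, N9, O8 with a negative formal charge on N3 and a positive one on N9, and an alkene whose double bond joins C4 and C6, with a methyl group on C6. On the right-hand side of each stands one neutral molecule, a ring of five atoms running C4, O8, N9, N3, C6. The right-hand side has two bonds that the left-hand side has not: O8-C4 and N3-C6 form. No connection between atoms is gone, but two double bonds of the left-hand side are single on the right: O8-N9 drops to a single bond, and C4-C6 drops to a single bond. The one group that is changed sits on C4. In the trimethylsilyl member C4 carries a trimethylsilyl group, bonded through silicon; in the ethoxycarbonyl member it carries an ethoxycarbonyl group, bonded through its carbonyl carbon. On the left-hand side C4 is an alkene carbon; on the right-hand side it is a ring carbon bonded to O8 and C6, with the group directly on it: on an atom whose bonds change, in both members.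

Structures are not part of the comparison: reactants and products are those of B3LYP-D3(BJ)/def2-SVP, and so are the harmonic frequencies; what is compared throughout is the reaction energy at B3LYP-D3(BJ)/def2-SVP in the gas phase; which member has the lower, that is the more negative, reaction energy is said only for differences above 1.0 kcal/mol; for both members the reaction energy is taken between the separate, relaxed molecules of the two sides, right-hand side less left-hand side; free energy is meant at 298.15 K, with each molecule as an ideal gas at 1 atm; two molecules end as one in both reactions: translation and rotation are given up for vibration, a loss of entropy that the free energy counts and the electronic energy does not.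

In electronic energy, -7.1 kcal/mol is computed as the reaction energy of the trimethylsilyl member, -2.6 kcal/mol as that of the ethoxycarbonyl member, so that the trimethylsilyl member lies 4.5 kcal/mol lower.

In free energy the reaction energy of the trimethylsilyl member is 7.3 kcal/mol and that of the ethoxycarbonyl member 11.0 kcal/mol; the trimethylsilyl member's reaction energy is the lower of the two, by 3.7 kcal/mol.

On paper, the ethoxycarbonyl member's reaction forwards and the trimethylsilyl member's backwards add up to an exchange, whose energy is the ethoxycarbonyl member's reaction energy less the trimethylsilyl member's.

The step from electronic energy to free energy changes the reaction energy of the trimethylsilyl member by +14.4 kcal/mol and that of the ethoxycarbonyl member by +13.6 kcal/mol; the difference reads +4.5 kcal/mol in electronic energy and +3.7 kcal/mol in free energy and so changes by 0.8 kcal/mol.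

For 242 counted pairs from 211 reactions of the class, one reaction energy shifts by 14.5 kcal/mol and a pair's difference by 0.4 kcal/mol (median sizes); in eight pairs out of ten the difference changes by 0.9 kcal/mol at most; for the 177 pairs that can be ranked in electronic energy, the ranking in free energy is the same in 162, reversed in none and too close to call in 15; this pair was itself counted for the class.

In the case of one more pair from this class, no correction is applied: the difference in electronic energy is taken over in free energy, and eight times out of ten that misses by 0.9 kcal/mol or less; the lower member stays the lower in 162 of 177 pairs that can be ranked; single reaction energies are shifted at least twice as much, 14.5 kcal/mol against 0.4 kcal/mol in the median; whether the harmonic treatment is right in itself, these counts do not say.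

This pair's own difference changes by 0.8 kcal/mol between the two settings, within the rule's 0.9 kcal/mol; and the trimethylsilyl member keeps the lower reaction energy from electronic energy to free energy.

How often such an estimate holds was counted on some computed cases of the class; for further cases it may hold less often.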